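Notes for later, on one step. The forecaster could see the structures, the bonds that change, the level and the medium, and it could see no number from the calculation. The step as drawn: `c12[c:6]([Cl:7])c(Cl)c(Cl)c(Cl)c1n([C@@H]1OCCC1)nn2.C[S-:8]>>n1n(c2c(c(Cl)c([c:6](c2n1)[S:8]C)Cl)Cl)[C@@H]1OCCC1.[Cl-:7]`. The change drawn is an attack of an anionic nucleophile at a halogen-bearing aromatic carbon.

The substrate has a six-membered carbon ring with four chlorines, fused to a five-membered ring of three nitrogens and two carbons. One of those nitrogens carries a second five-membered ring, this one with a single oxygen. The attacked carbon is C6, which bears Cl7. C6-S8 forms and C6-Cl7 breaks, so the main product carries S8 on C6, and chloride is the other product.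

The forecaster reasoned that negative charge in the ring could spread onto the nitrogens of the five-membered ring. The forecaster thought this ring activation would keep the barrier down. The forecaster judged the thiolate sulfur a moderate nucleophile with a fairly well stabilized charge. It reasoned that strong binding between the two partners would push the barrier up. At the saddle point the forming carbon-sulfur contact should be somewhat longer than a normal single bond. The forecaster reasoned that the ring would absorb charge, so the leaving chlorine would be stretched moderately beyond its normal aryl length.

Now the calculation. For everything below, the measure is gas-phase electronic energy, from the complex of the two partners. The energies and structures were computed with OrbMol v2, which is a neural network potential.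

The step comes with a 10.1 kcal/mol barrier. The blind guess of 13.0 kcal/mol for the barrier turned out 2.9 kcal/mol too high. The overall balance is a reaction energy of -26.8 kcal/mol, between the path's two minima, with the products still together as one complex. One conformer and arrangement of the partners was followed, and a lower one is not ruled out.

Wiberg bond orders and charges are those of GFN2-xTB. The saddle point shows C6-S8 with a bond order of 0.27 at the saddle, beside C6-Cl7 with a bond order of 0.98.

Now the lengths of the bond to sulfur. The product shows a C6-S8 length of 1.77 Å in the path's last minimum. The saddle-point structure has C6-S8 at 2.66 Å at the saddle point. The guess of 2.20 Å for C6-S8 came out 0.46 Å too short.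

On the bond to chlorine, the reactant shows C6-Cl7 of length 1.72 Å at the path's reactant end. The saddle-point structure has C6-Cl7 measuring 1.73 Å in the transition structure. The forecast of 2.00 Å for C6-Cl7 came out 0.27 Å too long. The potential mimics ωB97M-V with def2-TZVPD. To agree with DFT on like steps, the energy of the saddle point was lowered by three tenths of a kcal/mol.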